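`C=CC[N+:9](=[CH2:4])[O-:8].C[C:7]#[C:1]C>>C=CC[N:9]1[CH2:4][C:7](C)=[C:1](C)[O:8]1`

`c1ccc([N+:9](=[CH2:4])[O-:8])cc1.C[C:7]#[C:1]C>>C[C:7]1=[C:1](C)[O:8][N:9](c2ccccc2)[CH2:4]1`

The pair shown is made of two reactions of a single class: each time, from left to right as drawn, a 1,3-dipolar cycloaddition of a nitrone to an alkyne.

The single change between the two structures is the group on N9: an allyl group in the allyl member, a phenyl group in the phenyl member. The left-hand side of each reaction holds two molecules, a nitrone and an alkyne. In the nitrone, the methylene carbon C4 is double-bonded to N9, which carries a positive formal charge and is bonded to O8, which carries a negative one. In the alkyne, C7 and C1 are joined by a triple bond, and each carries a methyl group. The right-hand side holds one molecule with a ring of five atoms, N9, C4, C7, C1 and O8, and none of these carries a formal charge. For both members, C4-C7 forms and O8-C1 forms. C4-N9 drops to a single bond, and C7-C1 drops to a double bond. None of the bonds between these atoms is gone outright. On both sides the changed group sits directly on N9, an atom whose bonds change. In the allyl member its methylene carbon is bonded to N9, and its carbon-carbon double bond starts at the next carbon. In the phenyl member a ring carbon is bonded to N9.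

Which member has the lower, that is the more negative, reaction energy is said only for differences above 1.0 kcal/mol; at neither level is a structure relaxed again: reactants and products stand as optimised at B3LYP-D3(BJ)/def2-SVP; what is compared throughout is the electronic reaction energy in the gas phase; both reaction energies are defined alike: the difference between the separate, relaxed molecules of the two sides, with the left-hand side subtracted.

The allyl member has a reaction energy of -41.6 kcal/mol at B3LYP/def2-SVP, the phenyl member one of -47.2 kcal/mol, so that the phenyl member lies 5.6 kcal/mol lower.

At B3LYP-D3(BJ)/def2-SVP the allyl member shows a reaction energy of -49.4 kcal/mol, the phenyl member one of -53.2 kcal/mol; the difference comes to 3.8 kcal/mol, and the lower value belongs to the phenyl member.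

The difference, the phenyl member's reaction energy less the allyl member's, is itself a reaction energy: that of a formal exchange, the phenyl member's reaction run forwards and the allyl member's run backwards.

The step from B3LYP/def2-SVP to B3LYP-D3(BJ)/def2-SVP changes the reaction energy of the allyl member by -7.8 kcal/mol and that of the phenyl member by -6.0 kcal/mol: the difference goes from -5.6 kcal/mol to -3.8 kcal/mol, a change of 1.8 kcal/mol.

From 461 reactions of this class 482 pairs were formed and counted: this change of level shifts a reaction energy by 6.6 kcal/mol and the difference within a pair by 0.6 kcal/mol, median sizes; in eight pairs out of ten the difference changes by at most 1.2 kcal/mol; ranking is possible at B3LYP/def2-SVP for 345 pairs: at B3LYP-D3(BJ)/def2-SVP the ranking comes out the same in 291, opposite in 1, too close to call in 53; this pair is one of the pairs counted for the class.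

Looking ahead to the next pair of this class, no correction is applied: the difference at B3LYP/def2-SVP is taken over at B3LYP-D3(BJ)/def2-SVP, and eight times out of ten that misses by 1.2 kcal/mol or less; of the 345 ranked pairs the ranking survives in 291; one reaction energy alone shifts by 6.6 kcal/mol in the median, at least double the 0.6 kcal/mol of a difference; the counts compare one setting with the other and give no verdict on either level.

Carried over unchanged, this pair's difference would be off by 1.8 kcal/mol, outside the 1.2 kcal/mol allowed; the phenyl member stays the lower member, at B3LYP/def2-SVP and at B3LYP-D3(BJ)/def2-SVP.

How often such an estimate holds was counted on some computed cases of the class; for further cases it may hold less often.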